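The opening thought on seeing the structures is of a ring coming apart: `CC1C[C:5](=O)[CH:8](C)[CH2:9][C:3]1=O>>C[CH:8]=[CH2:9].CC1C[C:5](=O)[C:3]1=O`. The reactant is a six-membered ring with carbonyl groups at C3 and C5, a methyl group on C8, and a second methyl group on the ring carbon joined to C3. C8 is joined to C5 and to C9, and C9 is joined to C3. C8-C5 and C9-C3 break. C3-C5 forms between the two carbonyl carbons, and C8-C9 rises to a double bond. What remains of the ring is a four-membered dione, and C8 and C9 leave with their methyl group as propene.

The forecaster reasoned that this should be formally a cycloreversion in which a dione gives back an alkene. The forecaster judged that a four-center step of this kind should be orbitally unfavourable in the suprafacial sense. It reasoned that the geometry of a small ring would allow no antarafacial relief. The electronic barrier was thought to carry that penalty. The forecaster argued that a four-membered dione with adjacent carbonyls in near-eclipsed contact should cost far more than a six-membered ring with isolated carbonyls. It concluded that the step should be strongly endothermic and that its transition state should be late. That transition state should resemble the four-membered dione, with the propene nearly formed. The forecaster expected the methyl group on C8 to give only slight help. It reasoned that C8 could bear charge as C8-C5 lengthened. Closure of C3-C5 was thought to pull C3 toward C5 as C9-C3 stretched. Both breaking bonds were expected to be long at the transition state, with C9-C3 the longer of the two.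

How high is the climb? For what comes next, barriers are counted from the minimum at the reactant end of the path; unless something else is named they are given in electronic energy, in the gas phase, at ωB97M-V/def2-TZVP//B3LYP-D3(BJ)/def2-SVP. The calculation gives a barrier in electronic energy above the minimum at the reactant end of the path at ωB97M-V/def2-TZVP//B3LYP-D3(BJ)/def2-SVP in the gas phase that comes to 92.2 kcal/mol. The blind forecast of 75.0 kcal/mol for the barrier in electronic energy above the minimum at the reactant end of the path at ωB97M-V/def2-TZVP//B3LYP-D3(BJ)/def2-SVP in the gas phase was 17.2 kcal/mol too low. Beside that climb stands a reaction energy of 47.7 kcal/mol in electronic energy between the minima at the two ends of the path at ωB97M-V/def2-TZVP//B3LYP-D3(BJ)/def2-SVP in the gas phase.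

How long are the two breaking bonds at the top of the climb? Along C8-C5, the optimised structures have C8-C5 at 1.54 Å at the reactant end of the path and then C8-C5 at 2.30 Å at the transition state. The forecast of 2.20 Å for C8-C5 was 0.10 Å too short, which counts as a hit. For C9-C3 the path has C9-C3 at 1.52 Å at the reactant end of the path and then C9-C3 at 1.75 Å at the transition state. The forecast of 2.30 Å for C9-C3 was 0.55 Å too long. The new bond shows C3-C5 at 1.76 Å, and the path ends with C3-C5 at 1.57 Å at the product end of the path.

Bond orders give a second measure of these changes, and the charges are IAO charges and the bond orders are of Wiberg's kind, in the IAO basis, at B3LYP-D3(BJ)/def2-SVP. The transition state carries a bond order of 0.17 for C8-C5 at the transition state and a bond order of 0.63 for C9-C3. The same structure has a bond order of 0.60 for C3-C5 and a bond order of 1.23 for C8-C9. By these bond orders, the propene is less fully formed at the transition state than the forecaster expected. The carbonyl carbons can be read in the same scheme. C5 has 0.38 e on C5 at the reactant end of the path and then 0.29 e on C5 at the transition state. C3 has 0.38 e on C3 at the reactant end of the path and then 0.27 e on C3 at the transition state.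

Bond by bond, C8-C5 stands at 83% of its change in bond order; C9-C3 stands at 36% of its change in bond order; C3-C5 stands at 69% of its change in bond order. At the transition state, C9-C3 is less advanced than C8-C5. Along the path the bonds change in one stage. On the look of the transition state as a whole, on average the three forming and breaking bonds stand at 63% of their change in bond order at the transition state, and the blind forecast that the transition state would be late holds: the transition state is late.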